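By which two paths can the ketene `O=[C:8]=[C:7](Cl)Cl` and the alkyne `[CH:4]#[C:9]CCOC` join, how high is the barrier on each, and in what do their transition states differ?

The bonds to be made are C7-C9 and C8-C4 on one path, C7-C4 and C8-C9 on the other. On both paths C7-C8 drops to a single bond and C4-C9 drops to a double bond. In the ketene, C8 is the carbonyl carbon and C7 carries the two chlorines. In the alkyne, C4 is the end carbon with its hydrogen and C9 carries the methoxyethyl chain. The names of the paths come from these atoms. The unsubstituted carbon to carbonyl carbon path joins C4 to C8 and C9 to C7: `O=[C:8]=[C:7](Cl)Cl.COCC[C:9]#[CH:4]>>COCC[C:9]1=[CH:4][C:8](=O)[C:7]1(Cl)Cl`. The substituted carbon to carbonyl carbon path joins C9 to C8 and C4 to C7: `O=[C:8]=[C:7](Cl)Cl.COCC[C:9]#[CH:4]>>COCC[C:9]1=[CH:4][C:7](Cl)(Cl)[C:8]1=O`.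

Each product holds a four-membered ring. In `COCCC1=CC(=O)C1(Cl)Cl` the carbonyl carbon is bonded to the ring carbon with the hydrogen, and the carbon with the two chlorines is bonded to the ring carbon with the chain. In `COCCC1=CC(Cl)(Cl)C1=O` the carbonyl carbon is bonded to the ring carbon with the chain, and the carbon with the two chlorines is bonded to the ring carbon with the hydrogen.

Three questions are open. Which of the two new bonds has come further at each transition state? How high is each barrier? Which atoms carry a different charge on the two paths?

The bond orders are of Wiberg's kind, in the IAO basis and the charges are IAO charges, at B3LYP-D3(BJ)/def2-SVP. Start with the path that joins C8 to C4. C8-C4 has covered 40% of the way to its product bond order at the transition state of the unsubstituted carbon to carbonyl carbon path, and C7-C9 has covered 6% of the way to its product bond order. Setting the two bonds of this path side by side, at the transition state of the unsubstituted carbon to carbonyl carbon path, C8-C4 is further along than C7-C9. Now the path that joins C8 to C9. C8-C9 has covered 56% of the way to its product bond order at the transition state of the substituted carbon to carbonyl carbon path, and C7-C4 has covered 16% of the way to its product bond order. Again side by side, C8-C9 is further along than C7-C4 at the transition state of the substituted carbon to carbonyl carbon path. And the place of each saddle point along its path? The transition state is early in both paths.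

The second question concerns energy. Unless something else is named, an energy here is an electronic energy at ωB97M-V/def2-TZVP on geometries from B3LYP-D3(BJ)/def2-SVP in the gas phase and a barrier is counted from the separated molecules. How high are the two barriers? Going from the unsubstituted carbon to carbonyl carbon path to the substituted carbon to carbonyl carbon path raises the barrier in electronic energy above the separated molecules at ωB97M-V/def2-TZVP//B3LYP-D3(BJ)/def2-SVP in the gas phase by 5.5 kcal/mol, from 14.0 kcal/mol to 19.5 kcal/mol. The unsubstituted carbon to carbonyl carbon path is favoured over the substituted carbon to carbonyl carbon path, of the paths computed. What do the geometry calculations alone give for the same pair of barriers? The barrier in electronic energy above the separated molecules at B3LYP-D3(BJ)/def2-SVP in the gas phase on the unsubstituted carbon to carbonyl carbon path, 6.9 kcal/mol, is lower than that on the substituted carbon to carbonyl carbon path, 11.1 kcal/mol. The whole reaction has an energy on each path too. The reaction energy in electronic energy between the separate, relaxed molecules of the two sides at ωB97M-V/def2-TZVP//B3LYP-D3(BJ)/def2-SVP in the gas phase on the unsubstituted carbon to carbonyl carbon path, -57.4 kcal/mol, is lower than that on the substituted carbon to carbonyl carbon path, -56.0 kcal/mol.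

The third question goes to the charges at the two transition states, atom by atom. The two carbons of the alkyne carry -0.19 e on C4 at the transition state of the unsubstituted carbon to carbonyl carbon path and 0.11 e on C9. On the other path they carry -0.10 e on C4 at the transition state of the substituted carbon to carbonyl carbon path and 0.03 e on C9. Among the ketene carbons, the charge on C8 at the transition state of the unsubstituted carbon to carbonyl carbon path, 0.32 e, and that at the transition state of the substituted carbon to carbonyl carbon path, 0.31 e, are about the same. The carbon with the two chlorines is C7. The charge on C7 at the transition state of the unsubstituted carbon to carbonyl carbon path, -0.23 e, is more negative than that at the transition state of the substituted carbon to carbonyl carbon path, -0.17 e. Does the charge on C7 at the transition state go along with the barrier here?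

In this pair the lower barrier in electronic energy above the separated molecules at ωB97M-V/def2-TZVP//B3LYP-D3(BJ)/def2-SVP in the gas phase goes with the more negative charge on C7 at the transition state.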